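Let us begin with what the forecaster can see, and what it cannot. It has the structures, the bonds that change, the level and the medium in front of it. It has no number of the calculation at all. We put the same reaction on the board and read it as it stands: `C/[N:5]=[N+:3](\C)[N-:6]C.C/[CH:7]=[CH:2]\C>>C[N:5]1[N:3](C)[N:6](C)[C@H:2](C)[C@@H:7]1C`. As drawn, from left to right, this step is a 1,3-dipolar cycloaddition of an azimine to an alkene. Partner A is `C/[N:5]=[N+:3](\C)[N-:6]C`, which bears N3, N5 and N6, and partner B is `C/[CH:7]=[CH:2]\C`, which bears C2 and C7.

Let us read the drawing slowly. In partner A, N3 is the middle atom of the chain of three nitrogens and carries the formal positive charge, N6 carries the formal negative charge, and N5 is drawn double to N3. Each of the three nitrogens bears a methyl group. In partner B, C7 and C2 are joined by the double bond, each of them bears a methyl group, and the two methyl groups are drawn cis. Two bonds form, N5-C7 and N6-C2, and the product is a ring of five atoms, three nitrogens and two carbons. N5-N3 drops to a single bond, and C7-C2 drops to a single bond.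

What can one say from this alone? The forecaster reasoned that an all-nitrogen dipole would be electron rich and poorly stabilised by conjugation. It expected the cost of bending partner A into shape to stay moderate. The forecaster judged that partner B would have no activating group and that its methyl groups would help only slightly. It expected those same methyl groups and the ones on the nitrogens to make the approach harder. The forecaster concluded that the barrier should sit somewhat above that of an unsubstituted dipole with ethylene.

The geometry comes next. The forecaster reasoned that a symmetric alkene should give two forming bonds close in length. It expected N6-C2 to be slightly the shorter one, because it mistook N6 for the more nucleophilic end, though N5 and N6 are equivalent by resonance. From that mistaken premise the forecaster argued that N5 would engage a little later. The forecaster pictured an early transition state with the ring still open and the alkene carbons only starting to pyramidalize.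

Now we leave the drawing and take the calculation one question at a time. The path runs in one stage, and the saddle point has a single imaginary frequency of 373i cm-1.

How high is that saddle point? First the ground rules: the level is ωB97M-V/def2-TZVP//B3LYP-D3(BJ)/def2-SVP in the gas phase and the energies are given in electronic energy, unless something else is named; a barrier is counted from the separated molecules. This step's numbers are for its endo transition state, which lies above the exo one. With the saddle point and the minima on both sides kept as optimised at B3LYP-D3(BJ)/def2-SVP, the barrier in electronic energy above the separated molecules in the gas phase comes to 23.6 kcal/mol at B3LYP-D3(BJ)/def2-SVP, 26.5 kcal/mol at PBE0-D3(BJ)/def2-TZVP, 28.1 kcal/mol at ωB97X-D/6-311+G(d,p), 30.2 kcal/mol at ωB97X-D/def2-TZVP and 29.2 kcal/mol at ωB97M-V/def2-TZVP. The blind forecast of 17.0 kcal/mol for the barrier in electronic energy above the separated molecules at ωB97M-V/def2-TZVP//B3LYP-D3(BJ)/def2-SVP in the gas phase lies 12.2 kcal/mol under the calculated value. For the two sides of the step we have a reaction energy in electronic energy between the separate, relaxed molecules of the two sides at ωB97M-V/def2-TZVP//B3LYP-D3(BJ)/def2-SVP in the gas phase that comes to -34.8 kcal/mol.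

Next we pull the saddle point apart into its two partners. The electronic distortion energy of partner A at B3LYP-D3(BJ)/def2-SVP in the gas phase, 25.1 kcal/mol, is larger than that of partner B, 12.1 kcal/mol. Set against that stands an electronic interaction energy of -13.5 kcal/mol between the two distorted partners at the transition state at B3LYP-D3(BJ)/def2-SVP in the gas phase.

Now to the two bonds that are being made. The optimised structure has N5-C7 measuring 2.12 Å at the transition state. The forecast of 2.25 Å for N5-C7 is 0.13 Å longer than the calculated value and counts as a hit. On the other side of the ring the calculation puts N6-C2 measuring 2.12 Å. The forecast of 2.18 Å for N6-C2 is 0.06 Å longer than the calculated value and counts as a hit. For a ruler beside these, we write down N5-C7 measuring 1.47 Å at the product end of the path and N6-C2 measuring 1.47 Å.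

One more convention comes in here. Bond orders are Wiberg bond orders in the IAO basis and charges are IAO charges, at B3LYP-D3(BJ)/def2-SVP. The two forming bonds stand at an N5-C7 bond order of 0.40 at the transition state and an N6-C2 bond order of 0.40. Inside the two partners we read a C7-C2 bond order of 1.44, an N5-N3 bond order of 1.26 and an N3-N6 bond order of 1.26. Across the pair the calculation finds a net charge of -0.01 e on partner A at the transition state and a net charge of 0.01 e on partner B at the transition state.

How far has the ring closed, then? Along the path N5-C7 and N6-C2 change together. N5-C7 and N6-C2 are about equally far along at the transition state. N5-C7 makes up 50% of the stretching of the two forming bonds in the imaginary mode, and N6-C2 makes up 50% of the stretching of the two forming bonds in the imaginary mode. The two forming bonds have made 41% of their change in bond order on average at the transition state. The blind forecast that the transition state would be early does not hold: this is a central transition state.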